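What does the step between these two molecules make of them, and what does it come to in numbers?

On the nitrone `COC(=O)C[N+:6](=[CH2:8])[O-:9]`, the reacting carbon C8 is a bare methylene end, while the nitrogen N6 next to it bears a methylene group that leads on to a methyl ester. The reacting oxygen O9 carries the formal negative charge and N6 the formal positive charge. On the alkene `C/[CH:4]=[CH:1]/C=O`, C4 bears a methyl group and C1 bears a formyl group, and these two groups are drawn trans across the double bond. The product side is the single molecule `COC(=O)C[N:6]1[CH2:8][C@H:4](C)[C@@H:1](C=O)[O:9]1`.

The step drawn here, read from left to right, is a 1,3-dipolar cycloaddition of a nitrone to an alkene.

Two bonds form. The new C8-C4 bond joins the methylene end of the nitrone to the methyl-bearing carbon of the alkene, and the new O9-C1 bond joins the nitrone oxygen to the formyl-bearing carbon. The formyl group therefore stands on the ring carbon next to O9, and the methyl group stands on the ring carbon next to C8. C8-N6 drops to a single bond, and C4-C1 drops to a single bond. The ring drawn in the product has five atoms. The two formal charges are gone on the product side, and C4 and C1 are drawn as stereocentres there.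

Energies, geometries and harmonic frequencies alike come from B3LYP-D3(BJ)/def2-SVP, gas phase; the two reaction energies told here are taken between the separate, relaxed molecules of the two sides, as the product side's energy less the reactant side's; throughout this class two molecules become one. The electronic reaction energy of this step, -29.9 kcal/mol, becomes -25.6 kcal/mol with zero-point energy: the correction amounts to +4.3 kcal/mol. Zero-point energy is what vibrations hold even at absolute zero; one molecule made from two has more vibrations than the two had together. Leaving the class aside and counting all 22,029 computed steps in which two molecules become one, none larger than 28 non-hydrogen atoms, the middle one of the corrections is +4.5 kcal/mol; four in five stay between +3.4 kcal/mol and +5.6 kcal/mol; so a step of no known class is estimated by its electronic reaction energy plus 4.5 kcal/mol, with 1.1 kcal/mol as the margin. That count is mostly of cycloadditions, though, and a whole class of any kind can lie outside its margin. The 494 steps counted for this class have their median correction at +4.2 kcal/mol, and four in five of the corrections lie between +3.6 kcal/mol and +4.7 kcal/mol; this step lies inside that range. To estimate the reaction energy with zero-point energy of a further step of this class, add 4.2 kcal/mol to its electronic reaction energy and allow 0.6 kcal/mol, that range's farthest reach from its median; both margins are on the correction between the two kinds of energy, neither on the level's own error. The coarser rule, worked on this step, gives -25.4 kcal/mol where the calculation has -25.6 kcal/mol: 0.2 kcal/mol apart, inside the coarser rule's margin of 1.1 kcal/mol. The class's rule on this step: -29.9 kcal/mol plus 4.2 kcal/mol gives -25.7 kcal/mol, 0.1 kcal/mol from the computed -25.6 kcal/mol, inside the class's margin of 0.6 kcal/mol; of the two the class's rule lands nearer.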